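Which bonds are made and broken in `C[C@@]1(S(C)(=O)=O)C[C@H:4]2[C:7](=O)[O:1][C@@H:8]1[CH:2]=[CH:6]2>>O=[C:7]=[O:1].C[C@@]1(S(C)(=O)=O)C[CH:4]=[CH:6][CH:2]=[CH:8]1`, and what margin belongs on a further step of its class?

C4-C7 and C8-O1 have to break, and no two atoms that are apart on the left are joined on the right. As drawn, from left to right, this step is a retro-Diels-Alder loss of carbon dioxide from the bicyclic adduct of a 2-pyrone and an alkene. The reactant, `C[C@@]1(S(C)(=O)=O)C[C@@H:4]2[CH:6]=[CH:2][C@H:8]1[O:1][C:7]2=O`, is a bicyclic ester with C4 and C8 as its bridgehead carbons, each bearing one hydrogen. Three bridges join these two carbons: C7 and O1 of the ester, the alkene carbons C6 and C2, and a pair of saturated carbons. In that last bridge, a methylene group stands on C4, and a carbon bearing a methyl group and a methylsulfonyl group stands on C8. C7 carries the carbonyl oxygen and is joined to C8 through O1. On the product side, C7 and its two oxygens form carbon dioxide, `O=[C:7]=[O:1]`, in which O1-C7 rises to a double bond. The other product, `C[C@]1(S(C)(=O)=O)[CH:8]=[CH:2][CH:6]=[CH:4]C1`, is a cyclohexadiene. In its ring, C4-C6 rises to a double bond and C2-C8 rises to a double bond, while C6-C2 drops to a single bond. C8 is now an alkene carbon bonded to the carbon with the methyl and methylsulfonyl groups, and C4 is an alkene carbon bonded to the methylene group.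

Both levels are run on one set of geometries, from B3LYP-D3(BJ)/def2-SVP; electronic energies in the gas phase are used throughout; by reaction energy is meant the difference between the separate, relaxed molecules of the two sides. This step's reaction energy is -7.9 kcal/mol at B3LYP-D3(BJ)/def2-SVP and -14.4 kcal/mol at B3LYP-D3(BJ)/def2-TZVP: the reaction energy shifts by -6.5 kcal/mol. Among the 384 steps counted for this class, the median shift is -6.7 kcal/mol, with eight of ten between -7.5 kcal/mol and -6.2 kcal/mol; this step, one of those counted, lies inside that span. With a further step of this class in hand, the estimate of the reaction energy at B3LYP-D3(BJ)/def2-TZVP is the value at B3LYP-D3(BJ)/def2-SVP less 6.7 kcal/mol, give or take 0.8 kcal/mol (how far the span above reaches from its median); the margin tells how well the one level can stand in for the other in this class, not how accurate either is. Applied to this step, the rule turns -7.9 kcal/mol into -14.6 kcal/mol (less 6.7 kcal/mol); at B3LYP-D3(BJ)/def2-TZVP the calculation gives -14.4 kcal/mol, 0.2 kcal/mol away, inside the margin. B3LYP-D3(BJ)/def2-TZVP puts this step's reaction energy too low: on the same geometries ωB97M-V/def2-TZVP gives -5.8 kcal/mol.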